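How much of the one new bond exists when this molecule stands at the top of its climb? We start by putting the step on the board: `CO[C:7](=[O:6])[CH-:4][N+:5]#[C:2]C#N>>CO[c:7]1[o:6][c:2](C#N)[n:5][cH:4]1`. The step drawn here, read from left to right, is a ring closure of a C-acyl nitrile ylide to an oxazole.

Let us read the left side atom by atom. C4 carries one hydrogen and the formal negative charge. It is joined to N5, which carries the formal positive charge, and N5 is triply bonded to C2. C2 bears a cyano group. On the other side of C4 stands the ester group, with C7 holding the carbonyl oxygen O6 and a methoxy group.

Now the right side. C7, O6, C2, N5 and C4 make a five-membered ring, and the methoxy and cyano groups stay where they were, on C7 and C2. Only one new sigma bond is needed: C2-O6 forms, and the ring closes. Nothing has to break. The rest of the change lies in the bonds already present. C7-O6 drops to a single bond, C4-C7 rises to a double bond, and the triple bond C2-N5 becomes a double bond.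

This leaves us with some open questions. How long is C2-O6 at the saddle point? How far has it come there, and what have the neighbouring bonds done in the meantime? What charge do the two ends of the new bond carry on the way up? And how high is the climb?

Before we read any bonds, a word on terms: bond orders are Wiberg bond orders in the IAO basis and charges are IAO charges, at B3LYP-D3(BJ)/def2-SVP. The calculation places C2-O6 at 2.27 Å at the transition state, and for comparison we note C2-O6 at 1.38 Å at the product end of the path. The same structure has a C2-O6 bond order of 0.21 at the transition state. C2-O6 has covered 18% of the way to its product bond order. Around the ring we find a C4-C7 bond order of 1.12, a C7-O6 bond order of 1.59 and a C2-N5 bond order of 1.98.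

Next, the two ends of the new bond. O6 goes from a charge of -0.47 e on O6 at the reactant end of the path to a charge of -0.45 e on O6 at the transition state. C2 goes from a charge of 0.08 e on C2 at the reactant end of the path to a charge of 0.14 e on C2 at the transition state.

Where does the saddle point lie between the two ends? The transition state is early, and the path has a single stage.

We can turn to the energies now: the level is ωB97M-V/def2-TZVP//B3LYP-D3(BJ)/def2-SVP in the gas phase, the energies are given in free energy (low modes after Grimme, 1 atm) and a barrier is counted from the minimum at the reactant end of the path, unless something else is named. For the climb, the calculation gives a 5.5 kcal/mol barrier in free energy (low modes after Grimme, 1 atm) above the minimum at the reactant end of the path at ωB97M-V/def2-TZVP//B3LYP-D3(BJ)/def2-SVP in the gas phase. What does a continuum medium do to it? The barrier, counted from the reactant at its lowest located minimum, rises by 1.7 kcal/mol on the way from the gas phase into the SMD (solvation model based on density) continuum model of acetonitrile, at B3LYP-D3(BJ)/def2-SVP, in electronic energy. And where does the step end? The closed ring lies at a -30.2 kcal/mol reaction energy in free energy (low modes after Grimme, 1 atm) between the minima at the two ends of the path at ωB97M-V/def2-TZVP//B3LYP-D3(BJ)/def2-SVP in the gas phase.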